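`CC(=O)[CH:6]=[N+:8]=[N-:4].CCO[C:1]#[CH:9]`

Notes on one cycloaddition with four diazo partners. Start with the drawing. In each diazo partner C6 is the diazo carbon and carries the group that varies, N8 is bonded to C6, and N4 is the terminal nitrogen. The other partner never changes: in the alkyne `[CH:9]#[C:1]OCC` the ethoxy oxygen sits on C1, and C9 carries a hydrogen.

The acetyl case as drawn: `CC(=O)[CH:6]=[N+:8]=[N-:4].CCO[C:1]#[CH:9]>>CCO[C:1]1=[CH:9][C@H:6](C(C)=O)[N:8]=[N:4]1`. Two bonds form, C6-C9 and N4-C1, and they close a five-membered ring of C1, C9, C6, N8 and N4. C9-C1 is a triple bond in the alkyne and a double bond in the ring, and C6-N8 drops to a single bond.

The diazo partners, one by one: the acetyl member `CC(=O)[CH:6]=[N+:8]=[N-:4]`, the hydrogen member `[CH2:6]=[N+:8]=[N-:4]`, the methoxycarbonyl member `COC(=O)[CH:6]=[N+:8]=[N-:4]` and the methyl member `C[CH:6]=[N+:8]=[N-:4]`. The group always sits directly on a reacting atom. The acetyl and methoxycarbonyl members put a carbonyl carbon on C6, while the hydrogen and methyl members have no carbonyl there. At the transition state the reacting atoms form a ring of five atoms in all four members, and the acetyl and methoxycarbonyl members are s-trans there.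

What would one expect from the structures alone? The forecaster thought that the ethoxy oxygen would push electron density onto C9. It reasoned that C9 would attack C6 as the nucleophilic end. It reasoned that a group pulling density away from C6 should lower the barrier, and that a group pushing density toward C6 should raise it. The forecaster judged that acetyl would be the strongest acceptor and would have the lowest barrier. The methoxycarbonyl member was expected just above it, since its ester oxygen should donate back into the carbonyl. The hydrogen member should come next, with no acceptor on C6. The forecaster expected the methyl member to have the highest barrier, since a methyl group would push density toward C6.

Now the energy side. Energies are given in electronic energy at ωB97M-V/def2-TZVP//B3LYP-D3(BJ)/def2-SVP in the gas phase and a barrier is counted from the separated molecules, unless something else is named. The blind forecast that the barriers would rise in the order the acetyl member, the methoxycarbonyl member, the hydrogen member and the methyl member does not hold: in rising order of the barrier in electronic energy above the separated molecules at ωB97M-V/def2-TZVP//B3LYP-D3(BJ)/def2-SVP in the gas phase: the methyl member, 15.3 kcal/mol; the acetyl member, 18.0 kcal/mol, and the hydrogen member, 18.2 kcal/mol, about the same; the methoxycarbonyl member, 20.3 kcal/mol. Between them the calculation spans a range of 5.0 kcal/mol between the lowest and the highest value of the barrier in electronic energy above the separated molecules at ωB97M-V/def2-TZVP//B3LYP-D3(BJ)/def2-SVP in the gas phase in the series.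

What does the transition state look like from member to member? Bond orders are Wiberg bond orders in the IAO basis and charges are IAO charges, at B3LYP-D3(BJ)/def2-SVP. The transition state is early in all four members. Start with how far C6-C9 and N4-C1 have come across the four members. On average the two forming bonds stand at 26% of their change in bond order at the transition state of the acetyl member, and on average the two forming bonds stand at 24% of their change in bond order at the transition state of the hydrogen member. On average the two forming bonds stand at 26% of their change in bond order at the transition state of the methoxycarbonyl member, and on average the two forming bonds stand at 23% of their change in bond order at the transition state of the methyl member.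

How evenly do the two bonds change? In rising order of the synchronicity at the transition state: the hydrogen member, 0.78, and the methyl member, 0.79, about the same; the methoxycarbonyl member, 0.85; the acetyl member, 0.92.

Next, N4, the atom that bonds to C1: in rising order of the charge on N4 at the transition state: the methyl member, -0.15 e, and the hydrogen member, -0.14 e, about the same; the methoxycarbonyl member, -0.10 e; the acetyl member, -0.06 e.

Does that charge go along with the barrier?

Among the four members, in three of the four pairs that differ in both, the lower barrier in electronic energy above the separated molecules at ωB97M-V/def2-TZVP//B3LYP-D3(BJ)/def2-SVP in the gas phase goes with the more negative charge on N4 at the transition state, in the other one with the less negative; in one further pair the barrier differs though that charge does not.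

Now C6, where the varied group sits: in rising order of the charge on C6 at the transition state: the hydrogen member, -0.28 e; the acetyl member, -0.16 e, and the methoxycarbonyl member, -0.16 e, about the same; the methyl member, -0.11 e.

Finally the calculation's overall energetics of ring closure: in rising order of the reaction energy in electronic energy between the separate, relaxed molecules of the two sides at ωB97M-V/def2-TZVP//B3LYP-D3(BJ)/def2-SVP in the gas phase: the methyl member, -67.9 kcal/mol; the hydrogen member, -66.0 kcal/mol; the acetyl member, -59.4 kcal/mol; the methoxycarbonyl member, -57.1 kcal/mol.

Does the reaction energy go along with the barrier here?

Among the four members, in every pair that differs in both, the lower barrier in electronic energy above the separated molecules at ωB97M-V/def2-TZVP//B3LYP-D3(BJ)/def2-SVP in the gas phase goes with the lower reaction energy between the separate, relaxed molecules of the two sides.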